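The bonds to be made and broken are read from the labelled reaction `C/[CH:6]=[CH:9]/C(=[OH+])[C:3](C(F)(F)F)=[CH2:4]>>C[C@@H:6]1[CH2:4][C+:3](C(F)(F)F)C(O)=[CH:9]1`. The step drawn here, read from left to right, is a Nazarov cyclisation.

One bond forms, C4-C6. C4-C3 drops to a single bond, and C9-C6 drops to a single bond. Each of these two pairs of atoms stays joined, and the drawn reaction has one molecule on each side, with the same atoms in both. In the reactant, an oxygen-bearing carbon stands between two carbon-carbon double bonds. Its oxygen is doubly bonded to it and carries one hydrogen and, as drawn, the positive charge. On one side of this carbon lies C3, which bears a trifluoromethyl group and is doubly bonded to C4, a methylene end. On the other side lies C9, which has one hydrogen and is doubly bonded to C6, and C6 bears one hydrogen and a methyl group. The five carbons C4, C3, the oxygen-bearing carbon, C9 and C6 form an open chain with C4 and C6 at its two ends, so the new bond joins these ends and closes a ring. The product is a five-membered carbon ring. In it, C4 is a ring methylene between C3 and C6, and C6, bearing its methyl group and hydrogen, is a stereocentre with the configuration drawn. C3 holds the trifluoromethyl group and now carries the positive charge as drawn, while the oxygen-bearing carbon holds a hydroxyl group and a double bond to C9.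

Both barriers count from the reactant at its lowest located minimum, at B3LYP-D3(BJ)/def2-SVP in the gas phase, with geometries and harmonic frequencies of that level; in this class one molecule passes through the saddle point. Zero-point energy is what a molecule's vibrations keep at absolute zero; a barrier takes in its change from starting point to saddle point. A correction of -0.7 kcal/mol leads from 23.4 kcal/mol in electronic energy to 22.7 kcal/mol with zero-point energy. 133 reactions counted for the class: a median correction of -0.8 kcal/mol, four in five between -1.0 kcal/mol and -0.5 kcal/mol. Taking 0.8 kcal/mol off the electronic barrier of each of these reactions gave the one with zero-point energy to within 0.3 kcal/mol in at least four cases in five: the margin to keep. Here: 22.6 kcal/mol with the median correction, 22.7 kcal/mol by the calculation: 0.1 kcal/mol apart, inside the margin.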